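The problem as it is set concerns one step, `C[CH2:9][CH:4](N)[O:3][CH:2]=O>>N[CH:4]=[O:3].C[CH2:9][CH:2]=O`, in which the reactant `C[CH2:9][CH:4](N)[O:3][CH:2]=O` gives two products, `NC=O` and `C[CH2:9][CH:2]=O`. How high is the barrier, and which of the two carbon-carbon bonds at C9 has changed further at the transition state? The convention for the answer is this: unless something else is named, an energy here is an electronic energy at B3LYP-D3/TZVP in the gas phase, and a barrier is counted from the reactant as the data set optimised it on its own. The saddle point and the energies, at B3LYP-D3/TZVP, come from the RGD1 data set, which assigned the saddle point to this reaction with a trained classifier and reports no path followed from it at a DFT level; ours, on the data set's geometries, are the bond orders and charges, at B3LYP-D3(BJ)/def2-SVP.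

The solution begins with the drawn structures. In the reactant C9, the methylene carbon of the ethyl group, is bonded to C4. C4 also bears the amino group and the oxygen O3, and O3 is bonded to the formyl carbon C2. In the products C9 is bonded to C2. Three bonds are therefore at stake: C9-C2 forms, C4-C9 breaks, and C2-O3 breaks. In the drawn structures C4-O3 rises to a double bond. The four reacting atoms C4, O3, C2 and C9 make a ring of four at the transition state, and the ethyl group changes its partner from one ring carbon to the other.

What would one expect for the height of the barrier? The forecaster reasoned that a saturated carbon bound in part to two carbons inside a four-membered ring should have poor overlap. It thought that such a carbon has neither a lone pair nor a pi system to ease the transfer, so the shift should be costly. The forecaster argued that the amino group on C4 would steady an iminium-like C4, and that the pull toward the two carbonyl products would take something off the cost.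

The calculation gives a barrier in electronic energy at B3LYP-D3/TZVP in the gas phase (above the reactant as the data set optimised it on its own) that comes to 74.4 kcal/mol. On the barrier height: the blind forecast of 52.0 kcal/mol for the barrier in electronic energy at B3LYP-D3/TZVP in the gas phase (above the reactant as the data set optimised it on its own) lies 22.4 kcal/mol under the calculated value. The two sides of the reaction are separated by a 5.8 kcal/mol reaction energy in electronic energy at B3LYP-D3/TZVP in the gas phase (between the molecules of the two sides, each as the data set optimised it on its own). For the back reaction the calculation gives a reverse barrier in electronic energy at B3LYP-D3/TZVP in the gas phase (above the separate products, each as the data set optimised it on its own) that comes to 68.6 kcal/mol.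

The second question is the geometry of the ring. The forecaster expected both partial carbon-carbon bonds to be stretched and roughly alike, since it pictured a transfer between two similar carbon centres. It reasoned that C2 would engage C9 early and that the nitrogen-bearing C4 would release C9 late, so C4-C9 should be the somewhat longer of the two.

At the saddle point the calculation finds C9-C2 at 2.11 Å and C4-C9 at 2.29 Å and C2-O3 at 1.55 Å at the transition state. On the forming bond: the forecast of 2.12 Å for C9-C2 is 0.01 Å longer than the calculated value and counts as a hit. On the breaking bond: the forecast of 2.20 Å for C4-C9 is 0.09 Å shorter than the calculated value and counts as a hit.

Lengths of a forming and a breaking bond are different things from shares of change, and the question asks for the shares. For these a definition is needed: bond orders are Wiberg bond orders in the IAO basis and charges are IAO charges, at B3LYP-D3(BJ)/def2-SVP on the data set's geometries. On how far each carbon-carbon bond has come: C4-C9 has made 70% of its change in bond order at the transition state, and C9-C2 has made 40% of its change in bond order. The forecaster's guess of early engagement and late release did not hold, since these shares put the breaking bond ahead of the forming one. The carbon-oxygen bond of the ring can be set beside them: C2-O3 has made 41% of its change in bond order. For the ring as a whole, the three forming and breaking bonds have made 50% of their change in bond order on average. The charges at the two carbons of the breaking bond show C9 with a charge of -0.40 e and C4 with a charge of 0.30 e.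

Answer: a barrier of 74.4 kcal/mol in electronic energy at B3LYP-D3/TZVP in the gas phase (above the reactant as the data set optimised it on its own); C4-C9 further along than C9-C2 at the transition state.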